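`CC[C:3]1=[CH:2][C:1](=O)[C@H:4]1[Si](C)(C)C>>CC/[C:3]([CH:2]=[C:1]=O)=[CH:4]/[Si](C)(C)C`

`COC[C:3]1=[CH:2][C:1](=O)[C@H:4]1[Si](C)(C)C>>COC/[C:3]([CH:2]=[C:1]=O)=[CH:4]/[Si](C)(C)C`

The two reactions shown share their class: either one, taken from left to right as drawn, is an electrocyclic ring opening of a cyclobutenone to a vinylketene.

Same in both: the left-hand side is a four-membered ring holding one carbon-carbon double bond, a ketone and a trimethylsilyl group, and the right-hand side is an open chain. Going round the ring atom by atom: C1, C2, C3, C4, then back to C1. C1 carries the ketone oxygen, C2 a hydrogen, C4 a hydrogen and the silicon, and C3 the group that varies. On the left, C2-C3 is the double bond.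

Now the changes, which are the same for both reactions. C1-C4 breaks, and the ring is gone. C1-C2 rises to a double bond, C3-C4 rises to a double bond, and C2-C3 drops to a single bond. On the right, C1 has double bonds to C2 and to the oxygen.

The one change of group: C3 bears an ethyl group in the ethyl member and a methoxymethyl group in the methoxymethyl member. Each group is joined to C3 through a methylene carbon. That methylene carries a methyl group in the ethyl member and a methoxy group in the methoxymethyl member. On both sides of both reactions the group stands directly on C3, an atom whose bonds change.

Two reaction energies within 1.0 kcal/mol of each other are too close to call; otherwise the more negative one is named as the lower; the same structures, those optimised at B3LYP-D3(BJ)/def2-SVP, are used at both levels; for both members the reaction energy is taken between the reactant and the product, each at its lowest located minimum, right-hand side less left-hand side; only the level changes; the reaction energies stay electronic and in the gas phase.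

The reaction energies at B3LYP-D3(BJ)/def2-SVP are 0.2 kcal/mol (the ethyl member) and -3.9 kcal/mol (the methoxymethyl member): a difference of 4.1 kcal/mol, and the methoxymethyl member lies lower.

At ωB97M-V/def2-TZVP, 2.1 kcal/mol is computed as the reaction energy of the ethyl member, -2.5 kcal/mol as that of the methoxymethyl member; the two differ by 4.6 kcal/mol, with the methoxymethyl member the lower.

Run the methoxymethyl member's reaction forwards and the ethyl member's backwards, on paper: the energy of that exchange is the methoxymethyl member's reaction energy less the ethyl member's.

Between B3LYP-D3(BJ)/def2-SVP and ωB97M-V/def2-TZVP the shifts in reaction energy are +1.9 kcal/mol for the ethyl member, +1.4 kcal/mol for the methoxymethyl member; the difference between the two changes by 0.5 kcal/mol, from -4.1 kcal/mol to -4.6 kcal/mol.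

The count for this class covers 350 pairs built from 307 reactions: signs aside, the median is 2.2 kcal/mol for a reaction energy's shift and 0.8 kcal/mol for a difference's change, and 1.4 kcal/mol bounds the change in eight pairs out of ten; a lower member is named at B3LYP-D3(BJ)/def2-SVP in 259 pairs; at ωB97M-V/def2-TZVP that member stays lower in 214, gives way in none, and the call is too close in 45; this pair was itself counted.

If a further pair from the class is to be judged, no correction is applied: the difference at B3LYP-D3(BJ)/def2-SVP is taken over at ωB97M-V/def2-TZVP, and eight times out of ten that misses by 1.4 kcal/mol or less; the ranking is kept in 214 of 259 ranked pairs; single reaction energies are shifted at least twice as much, 2.2 kcal/mol against 0.8 kcal/mol in the median; agreement between the two settings is counted; the accuracy of either level is a separate matter.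

For this pair the rule is off by 0.5 kcal/mol, a miss within the 1.4 kcal/mol that covers eight pairs in ten; the methoxymethyl member stays the lower member, at B3LYP-D3(BJ)/def2-SVP and at ωB97M-V/def2-TZVP.

How often such an estimate holds was counted on some computed cases of the class; for further cases it may hold less often.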